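The forecaster thought first of which drawn atoms would have to meet once the two molecules approached. The drawn reaction is `C1CC1[N+:7](=[CH2:5])[O-:3].O=[N+]([O-])/[CH:4]=[CH:1]/C(F)(F)F>>O=[N+]([O-])[C@@H:4]1[O:3][N:7](C2CC2)[CH2:5][C@H:1]1C(F)(F)F`. The step drawn here, read from left to right, is a 1,3-dipolar cycloaddition of a nitrone to an alkene. Partner A is `[CH2:5]=[N+:7]([O-:3])C1CC1`, which bears O3, C5 and N7, and partner B is `O=[N+]([O-])/[CH:4]=[CH:1]/C(F)(F)F`, which bears C1 and C4. In partner A the methylene carbon C5 is joined to N7, which bears the cyclopropyl ring and O3. In partner B the alkene carbon C4 carries the nitro group and C1 carries the trifluoromethyl group. Bonds C5-C1 and O3-C4 form, and the product holds a five-membered ring of C4, O3, N7, C5 and C1. C5-N7 and C1-C4 each drop to a single bond.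

The forecaster reasoned that the nitro group on C4 and the trifluoromethyl group on C1 left both alkene carbons strongly electron-poor. The forecaster pictured the nitrone as an electron-rich dipole of small size. Two withdrawing groups on the alkene should keep the barrier down. The forecaster thought that counting from the complex would raise the figure somewhat, because the complex would already hold some stabilization. The forecaster reasoned that C1 would be activated by the nitro group through its beta position. The forecaster expected C5-C1 to run ahead of O3-C4 at the transition state. The forecaster argued that C4 would resist pyramidalization as part of a conjugated nitro system, so O3-C4 should stay the longer of the two distances. The forecaster concluded that the transition state should be central, roughly midway between reactant and product.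

Turning to the frontier orbitals of the separate partners, the calculation places the HOMO of partner A at -6.1 eV at B3LYP-D3(BJ)/def2-SVP and the LUMO of partner B at -3.3 eV at B3LYP-D3(BJ)/def2-SVP. The opposite pairing has the HOMO of partner B at -8.7 eV at B3LYP-D3(BJ)/def2-SVP and the LUMO of partner A at -0.7 eV at B3LYP-D3(BJ)/def2-SVP. The gap from the HOMO of partner A to the LUMO of partner B at B3LYP-D3(BJ)/def2-SVP, 2.8 eV, is smaller than the gap from the HOMO of partner B to the LUMO of partner A at B3LYP-D3(BJ)/def2-SVP, 8.0 eV. The next question is how high the climb to the saddle point lies. Energies are given in electronic energy at PBE0-D3(BJ)/def2-TZVP//B3LYP-D3(BJ)/def2-SVP in the gas phase and a barrier is counted from the complex of the two partners, unless something else is named. The calculation gives a barrier of 7.9 kcal/mol above the complex of the two partners, in electronic energy at PBE0-D3(BJ)/def2-TZVP//B3LYP-D3(BJ)/def2-SVP in the gas phase. The blind forecast of 12.5 kcal/mol for the barrier in electronic energy above the complex of the two partners at PBE0-D3(BJ)/def2-TZVP//B3LYP-D3(BJ)/def2-SVP in the gas phase lies 4.6 kcal/mol over the calculated value. The whole step closes with a -24.0 kcal/mol reaction energy between the minima at the two ends of the path, in electronic energy at PBE0-D3(BJ)/def2-TZVP//B3LYP-D3(BJ)/def2-SVP in the gas phase. The saddle point carries a single imaginary frequency of 418i cm-1, and the path has a single stage.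

Next comes the geometry of the two forming bonds. The optimised structure has a C5-C1 distance of 2.00 Å at the transition state. The forecast of 2.15 Å for C5-C1 is 0.15 Å longer than the calculated value and counts as a hit. Across the oxygen side, the structure shows an O3-C4 distance of 2.22 Å. The forecast of 2.35 Å for O3-C4 is 0.13 Å longer than the calculated value and counts as a hit. The ring, once closed, has a C5-C1 distance of 1.55 Å at the product end of the path and an O3-C4 distance of 1.40 Å. Along the reaction coordinate, of the stretching of the two forming bonds in the imaginary mode, C5-C1 makes up 91%.

How far have the electrons moved at the saddle point? The charges are IAO charges and the bond orders are of Wiberg's kind, in the IAO basis, at B3LYP-D3(BJ)/def2-SVP. O3 carries -0.51 e on O3 at the reactant end of the path and then -0.39 e on O3 at the transition state. C5 carries -0.24 e on C5 at the reactant end of the path and then -0.18 e on C5 at the transition state. The forming bonds appear as C5-C1 with a bond order of 0.49 and O3-C4 with a bond order of 0.29. Among the bonds already present are C5-N7 with a bond order of 1.30, C1-C4 with a bond order of 1.40 and N7-O3 with a bond order of 1.30. In terms of progress, C5-C1 stands at 49% of its change in bond order, and O3-C4 stands at 26% of its change in bond order. On average the two forming bonds stand at 37% of their change in bond order. The step has a synchronicity of 0.69 at the transition state. Concerning the position along the path, the blind forecast that the transition state would be central does not hold: this is an early transition state.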